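`[N-:9]=[N+:8]=[O:1].CC(=O)c1ccc([C:7]#[C:6]C)cc1`

Let me lay this out. Both reactions share one partner, `[N-:9]=[N+:8]=[O:1]`, and in both the alkyne carries a methyl group on C6. Here is the 4-acetylphenyl case: `[N-:9]=[N+:8]=[O:1].CC(=O)c1ccc([C:7]#[C:6]C)cc1>>CC(=O)c1ccc(-[c:7]2[o:1][n:8][n:9][c:6]2C)cc1`. Here is the benzyl case: `[N-:9]=[N+:8]=[O:1].C[C:6]#[C:7]Cc1ccccc1>>C[c:6]1[n:9][n:8][o:1][c:7]1Cc1ccccc1`. In each, O1-C7 forms and N9-C6 forms. The drawn product ring has five atoms in both.

One thing differs: the group on C7. I fix where it sits. C7 is a reacting atom, one that gains a bond, and the change stands directly on it. The 4-acetylphenyl group joins its ring straight to C7. The benzyl group puts a methylene link between C7 and its phenyl ring.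

That leaves me with open questions. Does the barrier change, and in which direction? What happens at C7 itself? What happens at C6, on the other end of the alkyne?

I need energies now, and I pin down the convention: unless something else is named, barriers are counted from the complex of the two partners and given in electronic energy, in the gas phase, at ωB97M-V/def2-TZVP//B3LYP-D3(BJ)/def2-SVP. In the calculation, going from the benzyl member to the 4-acetylphenyl member raises the barrier in electronic energy above the complex of the two partners at ωB97M-V/def2-TZVP//B3LYP-D3(BJ)/def2-SVP in the gas phase by 1.5 kcal/mol, from 31.6 kcal/mol to 33.1 kcal/mol.

Now the two transition states, and how far their bonds have come. I define my measure: bond orders are Wiberg bond orders in the IAO basis, at B3LYP-D3(BJ)/def2-SVP. One point about position on the path: the transition state is early in both members.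

I start at the changed atom. The 4-acetylphenyl member shows lengths of 2.20 Å for O1-C7 and 2.01 Å for N9-C6 at the transition state of the 4-acetylphenyl member. The benzyl member shows lengths of 2.18 Å for O1-C7 and 2.05 Å for N9-C6 at the transition state of the benzyl member. How do O1-C7 and the progress of each new bond compare across the pair? The two members are about the same in the O1-C7 distance, the share of its change in bond order that O1-C7 has made and the share of its change in bond order that N9-C6 has made, all at the transition state.

Next I go to C6 and its new bond. How do the two N9-C6 distances stand? N9-C6 at the transition state of the benzyl member, 2.05 Å, is longer than that bond at the transition state of the 4-acetylphenyl member, 2.01 Å.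

Where does each path end? I compare the two products, each against its own starting complex. The reaction energy in electronic energy between the minima at the two ends of the path at ωB97M-V/def2-TZVP//B3LYP-D3(BJ)/def2-SVP in the gas phase for the benzyl member, -43.2 kcal/mol, is lower than that for the 4-acetylphenyl member, -41.2 kcal/mol.

One more look at the two barriers, now from the calculation that produced the geometries. The benzyl member has a 27.7 kcal/mol barrier in electronic energy above the complex of the two partners at B3LYP-D3(BJ)/def2-SVP in the gas phase for the benzyl member. The 4-acetylphenyl member has a 29.0 kcal/mol barrier in electronic energy above the complex of the two partners at B3LYP-D3(BJ)/def2-SVP in the gas phase for the 4-acetylphenyl member.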